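Student: In `CN(C)CC(N)=O`, which atoms take part when the molecule splits into `C=[N+]([CH2-])C` and `NC=O`, and what does the path between them look like?

Tutor: Begin with the ring of atoms in which the bonds change. Written with labels, the reaction is `C[N:1]([CH3:6])[CH2:7][C:3](N)=O>>C[N+:1](=[CH2:6])[CH2-:7].N[CH:3]=O`. Start at the amine nitrogen N1. It carries a methyl carbon C6, and C6 holds the hydrogen H6. N1 also carries the methylene carbon C7, and C7 is joined to the amide carbon C3. Go round: N1, C6, H6, C3, C7, and back to N1. That is a ring of five atoms, and it closes only at the transition state, where H6 sits between C6 and C3.

Now read off what has to happen. C6-H6 breaks. C3-H6 forms. C7-C3 breaks, and that cut separates the two fragments. The amide carbon leaves with the hydrogen as `N[CH:3]=O`. What stays is `C[N+:1](=[CH2:6])[CH2-:7]`, drawn with a positive nitrogen, a double bond to C6 and a negative carbon C7.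

The drawings leave several things open. Where on the path does the transition state lie? How high is it? Do the three bonds change in one go or in separate phases? And of the new bond to hydrogen and the carbon-carbon bond that is cut, which has come further at the top?

Two conventions are needed for the walk. On the bonds, by bond order is meant the Wiberg bond order in the IAO basis, by charge the IAO charge. On the energies, energies are given in electronic energy at B3LYP-D3(BJ)/def2-SVP in the gas phase, unless something else is named, and a barrier is counted from the minimum at the reactant end of the path.

Take the top of the path and look at H6 between its two carbons, and at the gap between C7 and C3. The calculation finds that 44% into the stretch of the path in which the bonds change, the electronic energy at B3LYP-D3(BJ)/def2-SVP in the gas phase stands at 66.2 kcal/mol above the minimum at the reactant end of the path; C3-H6 is 1.28 Å long (bond order 0.60), C7-C3 is 2.03 Å long (0.44), C6-H6 is 1.63 Å long (0.31). As for the location of the saddle point, the transition state comes at 44% of the stretch of the path in which the bonds change. Read by the bonds themselves, judged by how far the bond changes have come, the transition state is late.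

For the height of the climb, the calculation gives a barrier of 66.2 kcal/mol in electronic energy above the minimum at the reactant end of the path at B3LYP-D3(BJ)/def2-SVP in the gas phase. With the second method on the same geometry it gives a barrier of 71.4 kcal/mol in electronic energy above the minimum at the reactant end of the path at ωB97M-V/def2-TZVP//B3LYP-D3(BJ)/def2-SVP in the gas phase.

Next, the question of phases. According to the calculation, along the path the bonds change in one stage. For the pair of bonds at the amide carbon, at the transition state, C3-H6 is further along than C7-C3. For the midpoints of the individual bonds, the calculation finds that C3-H6 reaches half of its change at 37% of the stretch of the path in which the bonds change, and that C7-C3 reaches half of its change at 42% of that stretch. For the bond that gives up the hydrogen, C6-H6 reaches half of its change at 37% of that stretch.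

Finally go to the product end, and look at how distant the two fragments are and where the energy stands there. The calculation finds that 98% into the stretch of the path in which the bonds change, the electronic energy at B3LYP-D3(BJ)/def2-SVP in the gas phase stands at 53.4 kcal/mol above the minimum at the reactant end of the path; C3-H6 is 1.12 Å long (bond order 0.85), C7-C3 is 2.57 Å long (0.07), C6-H6 is 2.12 Å long (0.05).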